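Which bonds are made and which are lost in `C[C:4](/[CH:5]=[N:1]/c1cccc(C(F)(F)F)c1)=[N+:6]=[N-:8]>>C[c:4]1[cH:5][n:1](-c2cccc(C(F)(F)F)c2)[n:8][n:6]1`, and what does this step come to between its two ends?

As drawn, from left to right, this step is a ring closure of an alpha-diazoimine to a 1,2,3-triazole.

N1-N8 is the one bond that has to be made, and no pair of bonded atoms comes apart. The left side is a single open-chain molecule, `C[C:4](/[CH:5]=[N:1]/c1cccc(C(F)(F)F)c1)=[N+:6]=[N-:8]`. Its diazo group is the chain of C4, N6 and N8, with a formal positive charge on N6 and a formal negative charge on N8. C4 is bonded to C5, and C5 is the carbon of an imine whose nitrogen is N1. The right side is also a single molecule, `C[c:4]1[cH:5][n:1](-c2cccc(C(F)(F)F)c2)[n:8][n:6]1`, a triazole with no formal charges. Its ring has five atoms. The new bond N1-N8 joins the imine nitrogen to the terminal nitrogen of the diazo group, and this closes the ring. N8 is a chain end on the left, bonded to N6 alone, and a ring member on the right. In the drawing with alternating bonds, N1-C5 and C4-N6 each drop to a single bond, and C5-C4 rises to a double bond. The formal charges on N6 and N8 are gone on the right. As for the substituents at the reacting atoms, C4 carries a methyl group, C5 carries a hydrogen, and N1 carries a phenyl ring with a trifluoromethyl group meta to N1.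

A reaction energy here is the product side's energy less the reactant side's, taken between the minima at the two ends of the path; geometries, harmonic frequencies and energies are all computed at B3LYP-D3(BJ)/def2-SVP in the gas phase; the class is one in which one molecule becomes another. This step's reaction energy: -19.9 kcal/mol in electronic energy, -17.9 kcal/mol with zero-point energy; the correction is +2.0 kcal/mol. Zero-point energy is what vibrations hold even at absolute zero; the number of molecules stays the same, so no free motion is traded for vibration: the correction comes from vibrations that have grown stiffer or softer. Over 550 computed steps of every class in which one molecule becomes another (up to 23 non-hydrogen atoms), around a median of +0.3 kcal/mol, four in five of the corrections lie from -1.0 kcal/mol to +2.1 kcal/mol; for any such step of a class not counted here the electronic reaction energy stands as the estimate; margin 1.8 kcal/mol. The 38 steps counted for this class have their median correction at +2.0 kcal/mol, and four in five of the corrections lie between +2.0 kcal/mol and +2.2 kcal/mol; this step lies at the lower end of that range. The class's rule gives a further step's reaction energy with zero-point energy as its electronic reaction energy plus 2.0 kcal/mol, give or take 0.2 kcal/mol, that range's farthest reach from its median; both margins are on the correction between the two kinds of energy, neither on the level's own error. Here the rule by the count of molecules leaves -19.9 kcal/mol as it stands, and the calculation gives -17.9 kcal/mol: a gap of 2.0 kcal/mol, outside that rule's margin of 1.8 kcal/mol. With the class's median, -19.9 kcal/mol plus 2.0 kcal/mol, the estimate for this step, -17.9 kcal/mol, meets the computed value to the tenth; of the two the class's rule lands nearer.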